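Notes to self on the fragmentation of `O=CCC#CCO`. Start with what is drawn. With labels it is `O=[CH:2][CH2:5][C:7]#[C:8][CH2:3]O`. C2 is the aldehyde carbon and carries the carbonyl oxygen. C5 is the methylene carbon between C2 and the alkyne. C7 and C8 are the two alkyne carbons. C3 sits on the other side of the alkyne and carries the hydroxyl group and H3.

The products are `[CH2:2]=O` and `[CH2:5]=[C:7]=[C:8]=[CH:3]O`. Formaldehyde holds C2 and H3, so H3 has to travel from one end of the chain to the other. C3-H3 breaks and C2-H3 forms. C5-C2 breaks, which frees the aldehyde carbon from the chain. In what is left of the chain, C3-C8 rises to a double bond, C8-C7 drops from a triple to a double bond, and C7-C5 rises to a double bond. That gives three cumulated double bonds, with the hydroxyl group still on C3. At the saddle point the reacting atoms C2, C5, C7, C8, C3 and H3 form a ring of six atoms.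

Questions to carry along: how high is the barrier for a step that breaks a carbon-carbon bond and moves a hydrogen across an alkyne? How does the answer depend on the level named with it?

Convention for everything below: the level is B3LYP-D3(BJ)/def2-SVP in the gas phase and the energies are given in electronic energy, unless something else is named; a barrier is counted from the minimum at the reactant end of the path. The saddle point and the minima on both sides were optimised there, and every other level is a single point on those geometries.

For the climb, the calculation finds a barrier of 73.9 kcal/mol in electronic energy above the minimum at the reactant end of the path at B3LYP-D3(BJ)/def2-SVP in the gas phase. The products end of the path comes with a 16.8 kcal/mol reaction energy in electronic energy between the minima at the two ends of the path at B3LYP-D3(BJ)/def2-SVP in the gas phase.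

Next level, same name minus the dispersion term. Here the step has a barrier of 76.1 kcal/mol in electronic energy above the minimum at the reactant end of the path at B3LYP/def2-SVP//B3LYP-D3(BJ)/def2-SVP in the gas phase. As a shift, going from B3LYP-D3(BJ)/def2-SVP to B3LYP/def2-SVP//B3LYP-D3(BJ)/def2-SVP, in electronic energy in the gas phase, raises the barrier, counted from the minimum at the reactant end of the path, by 2.3 kcal/mol. The two ends of the path are separated by a 17.1 kcal/mol reaction energy in electronic energy between the minima at the two ends of the path at B3LYP/def2-SVP//B3LYP-D3(BJ)/def2-SVP in the gas phase.

Then the third level. Computed there, the step shows a barrier of 84.6 kcal/mol in electronic energy above the minimum at the reactant end of the path at M06-2X/def2-TZVP//B3LYP-D3(BJ)/def2-SVP in the gas phase. Its energy balance is a 25.3 kcal/mol reaction energy in electronic energy between the minima at the two ends of the path at M06-2X/def2-TZVP//B3LYP-D3(BJ)/def2-SVP in the gas phase. Against the starting level, going from B3LYP-D3(BJ)/def2-SVP to M06-2X/def2-TZVP//B3LYP-D3(BJ)/def2-SVP, in electronic energy in the gas phase, raises the barrier, counted from the minimum at the reactant end of the path, by 10.7 kcal/mol.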